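`C/[CH:6]=[CH:2]/C.[H]/N=[C:7](/C)[NH2:3]`

Four atoms make the ring at the saddle point: C7, C2, C6, N3. I start there and read the rest off the structures.

The alkene is `C/[CH:6]=[CH:2]/C`. Its two middle carbons are C6 and C2, each with a methyl group. The other molecule is `[H]/N=[C:7](/C)[NH2:3]`. Here C7 carries a methyl group, an imine nitrogen and the amino nitrogen N3.

Now the product, `[H]/N=[C:7](/C)[C@@H:2](C)[C@H:6](C)[NH2:3]`. C7 is bonded to C2. N3 is bonded to C6. C7 and N3 are no longer joined. So I write the changes down. C7-C2 forms. N3-C6 forms. C7-N3 breaks. C6-C2 drops to a single bond. The amino group and the carbon that held it end up on neighbouring carbons of the former alkene. The imine nitrogen and the methyl group stay on C7 throughout.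

That settles what happens. Now the questions. How high is the barrier of this step? And how does the number differ when other levels are applied to the same optimised structures?

I need a convention before any energy: energies are given in electronic energy at B3LYP-D3(BJ)/def2-SVP in the gas phase, unless something else is named, and a barrier is counted from the separated molecules.

I take the geometry's own level as my starting number. For this four-atom ring the calculation finds a barrier in electronic energy above the separated molecules at B3LYP-D3(BJ)/def2-SVP in the gas phase that comes to 58.4 kcal/mol.

Next I take the dispersion term away. That leaves a barrier in electronic energy above the separated molecules at B3LYP/def2-SVP//B3LYP-D3(BJ)/def2-SVP in the gas phase that comes to 66.3 kcal/mol. As for the term itself, at B3LYP-D3(BJ)/def2-SVP, in electronic energy, the D3(BJ) dispersion term lowers the barrier, counted from the separated molecules, by 7.9 kcal/mol.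

Then the remaining level. Single points on these structures give a barrier in electronic energy above the separated molecules at ωB97M-V/def2-TZVP//B3LYP-D3(BJ)/def2-SVP in the gas phase that comes to 62.7 kcal/mol. Against my starting number, in electronic energy in the gas phase, the change from B3LYP-D3(BJ)/def2-SVP to ωB97M-V/def2-TZVP//B3LYP-D3(BJ)/def2-SVP raises the barrier, counted from the separated molecules, by 4.3 kcal/mol.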